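`CC(=O)O[C:1]1=[CH:5][C@@H:6](C)[O:8][C:7](=O)[CH2:9]1`

An acetoxy group sits on C1, a methyl group and one hydrogen sit on C6, C5 carries one hydrogen, C9 is a methylene, and C7 is a carbonyl carbon bonded to the ring oxygen O8: `CC(=O)O[C:1]1=[CH:5][C@@H:6](C)[O:8][C:7](=O)[CH2:9]1>>CC(=O)O[C:1](/[CH:5]=[CH:6]\C)=[CH2:9].O=[C:7]=[O:8]`.

The step drawn here, read from left to right, is a retro-hetero-Diels-Alder loss of carbon dioxide from a 3,6-dihydro-2-pyranone to a diene.

The reactant is a six-membered ring of five carbons and one oxygen, with a cyclic ester running from C9 through C7 to O8 and a double bond between C1 and C5. C6 is the one stereocentre drawn in the reactant. Two bonds break: C9-C7 and C6-O8. C7 leaves with O8 and its carbonyl oxygen as carbon dioxide, and O8-C7 rises to a double bond. C1-C5 drops to a single bond, while C9-C1 and C5-C6 each rise to a double bond. The other product is an open-chain diene with a methylene end at C9. As drawn, C1 and the methyl group stand on the same side of the C5-C6 double bond, and the diene has no stereocentre.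

A solvent model enters by single points alone, on the geometries optimised in the gas phase; the barriers told here are electronic energies, all at B3LYP-D3(BJ)/def2-SVP; the zero of every barrier is the reactant at its lowest located minimum. This step's barrier stands at 36.9 kcal/mol in a conductor-like polarizable continuum model of acetonitrile and at 37.3 kcal/mol in the SMD (solvation model based on density) continuum model of acetonitrile: a change of +0.4 kcal/mol. Across the 493 steps counted in this class, eight of ten shifts lie from +0.3 kcal/mol to +1.1 kcal/mol, around a median of +0.7 kcal/mol; this step belongs to those counted and lies within that span. Should a further step of the class come up, the barrier in the SMD model of acetonitrile is estimated as the one in the conductor-like model of acetonitrile plus 0.7 kcal/mol, in most cases within 0.4 kcal/mol, the span's greatest distance from the median; what the margin covers is the shift's spread among the counted steps, not a model's error; with 0.4 kcal/mol of margin on 0.7 kcal/mol, eight cases of ten share the sign of the shift, while its size runs from +0.3 kcal/mol to +1.1 kcal/mol. On the present step 36.9 kcal/mol plus 0.7 kcal/mol comes out at 37.6 kcal/mol, beside 37.3 kcal/mol computed in the SMD model of acetonitrile; the gap, 0.3 kcal/mol, lies inside the margin; without the 0.7 kcal/mol of the rule the gap is 0.4 kcal/mol.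

How often such an estimate holds was counted on some computed cases of the class; for further cases it may hold less often.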